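Question: for the step `COC(=O)[c:4]1c(=O)o[cH:7][cH:9][cH:8]1.C/[CH:3]=[CH:1]/Br>>COC(=O)[C@@:4]12C(=O)O[C@@H:7]([CH:9]=[CH:8]1)[C@H:1](Br)[C@H:3]2C`, how high is the barrier, and on what does the quoted number depend?

In `COC(=O)[c:4]1[cH:8][cH:9][cH:7]oc1=O`, C4 carries the ester group and is bonded to the lactone carbonyl carbon, while C7 carries a hydrogen and is bonded to the ring oxygen. In `C/[CH:3]=[CH:1]/Br`, C1 carries the bromine and C3 carries the methyl group. As drawn, from left to right, this step is a Diels-Alder reaction of a 2-pyrone with an alkene. C4-C3 forms and C7-C1 forms. C3-C1 drops to a single bond, C4-C8 drops to a single bond, C9-C7 drops to a single bond, and C8-C9 rises to a double bond. C4, with its ester group, thus ends up bonded to the methyl-bearing C3, and C7, beside the ring oxygen, to the bromine-bearing C1. The lactone stands as a bridge in the product `COC(=O)[C@]12C=C[C@H](OC1=O)[C@H](Br)[C@H]2C`.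

From these structures one would expect the substituents on both C1 and C3 to push the barrier up. The forecaster reasoned that the barrier should also climb because the ring would have to give up some delocalization. The forecaster argued that turning two pi bonds into two sigma bonds should make the step strongly downhill. It expected the lost delocalization and the cost of the new bridged framework to offset part of that gain.

For the numbers, barriers are counted from the separated molecules; unless something else is named they are given in electronic energy, in the gas phase, at ωB97M-V/def2-TZVP//B3LYP-D3(BJ)/def2-SVP. The calculation gives a barrier of 21.2 kcal/mol in electronic energy above the separated molecules at ωB97M-V/def2-TZVP//B3LYP-D3(BJ)/def2-SVP in the gas phase. The blind forecast of 24.0 kcal/mol for the barrier in electronic energy above the separated molecules at ωB97M-V/def2-TZVP//B3LYP-D3(BJ)/def2-SVP in the gas phase was 2.8 kcal/mol too high.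

The reactant end of the path offers a second starting point, the complex of the two molecules. Counted this way, the step has a barrier of 27.1 kcal/mol in electronic energy above the complex of the two partners at ωB97M-V/def2-TZVP//B3LYP-D3(BJ)/def2-SVP in the gas phase. With the two zeros side by side, counted from the complex of the two partners the barrier in electronic energy at B3LYP-D3(BJ)/def2-SVP in the gas phase is 8.4 kcal/mol higher than counted from the separated molecules. Keep basis-set superposition in mind: with a double-zeta basis, partners that sit close use each other's basis functions, so the complex and the saddle point both come out a few kcal/mol too low relative to the separated molecules.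

Next comes the method, with the geometries left alone. Keeping the structures of the saddle point and of the minima on both sides as B3LYP-D3(BJ)/def2-SVP gave them, the barrier in electronic energy above the separated molecules in the gas phase is 16.9 kcal/mol at B3LYP-D3(BJ)/def2-SVP, 21.3 kcal/mol at B3LYP-D3(BJ)/def2-TZVP, 18.4 kcal/mol at M06-2X/6-31G(d), 21.5 kcal/mol at M06-2X/def2-TZVP and 21.2 kcal/mol at ωB97M-V/def2-TZVP. Taking the changes one at a time, going from B3LYP-D3(BJ)/def2-SVP to M06-2X/6-31G(d)//B3LYP-D3(BJ)/def2-SVP, in electronic energy in the gas phase, raises the barrier, counted from the separated molecules, by 1.5 kcal/mol. Likewise, going from B3LYP-D3(BJ)/def2-SVP to B3LYP-D3(BJ)/def2-TZVP//B3LYP-D3(BJ)/def2-SVP, in electronic energy in the gas phase, raises the barrier, counted from the separated molecules, by 4.4 kcal/mol. In the same way, going from B3LYP-D3(BJ)/def2-SVP to M06-2X/def2-TZVP//B3LYP-D3(BJ)/def2-SVP, in electronic energy in the gas phase, raises the barrier, counted from the separated molecules, by 4.6 kcal/mol.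

What remains is where the step leads. The step has a reaction energy in electronic energy between the minima at the two ends of the path at ωB97M-V/def2-TZVP//B3LYP-D3(BJ)/def2-SVP in the gas phase that comes to -26.0 kcal/mol. The geometry's own level shows a reaction energy in electronic energy between the minima at the two ends of the path at B3LYP-D3(BJ)/def2-SVP in the gas phase that comes to -17.9 kcal/mol. The calculation also yields a reaction energy in electronic energy between the separate, relaxed molecules of the two sides at ωB97M-V/def2-TZVP//B3LYP-D3(BJ)/def2-SVP in the gas phase that comes to -31.9 kcal/mol. The blind forecast of -20.0 kcal/mol for the reaction energy in electronic energy between the separate, relaxed molecules of the two sides at ωB97M-V/def2-TZVP//B3LYP-D3(BJ)/def2-SVP in the gas phase was 11.9 kcal/mol too high.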